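`CC(C)(C)[C@:2]1(C)[CH:6]=[CH:5][O:3]1>>CC(C)(C)/[C:2](C)=[CH:6]/[CH:5]=[O:3]`

`C[C@:2]1(F)[CH:6]=[CH:5][O:3]1>>C/[C:2](F)=[CH:6]\[CH:5]=[O:3]`

The pair shown is made of two reactions of a single class: from left to right as drawn, a four-electron ring opening of a 2H-oxete each time.

The tert-butyl member and the fluoro member share one change of bonds. On the left-hand side of each stands a single molecule with a four-membered ring of three carbon atoms and one oxygen atom; on the right-hand side stands a single open chain with no ring. Within the ring, O3 is joined to C2 and C5, C6 is joined to C2 and C5, and C5 and C6 carry a double bond. The O3-C2 bond breaks. O3-C5 rises to a double bond, which gives a carbonyl group at the chain end; C6-C2 rises to a double bond; C5-C6 drops to a single bond. The one group that is changed stands on C2, an atom whose bonds change: a tert-butyl group in the tert-butyl member, a fluorine atom in the fluoro member. On the left-hand side its carbon, C2, is the ring atom bonded to O3 and C6; on the right-hand side C2 is the carbon double-bonded to C6.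

The four numbers rest on the structures optimised at B3LYP-D3(BJ)/def2-SVP; both reaction energies are defined alike: the difference between the reactant and the product, each at its lowest located minimum, with the left-hand side subtracted; lower means further towards the negative; at 1.0 kcal/mol or less apart, two reaction energies are too close to call; only the level changes; the reaction energies stay electronic and in the gas phase.

Taken at B3LYP/def2-SVP, the reaction energy is -26.3 kcal/mol in the tert-butyl member's case and -27.7 kcal/mol in the fluoro member's; the difference comes to 1.4 kcal/mol, and the lower value belongs to the fluoro member.

At B3LYP-D3(BJ)/def2-SVP, -25.8 kcal/mol is computed as the reaction energy of the tert-butyl member, -28.0 kcal/mol as that of the fluoro member; the two differ by 2.2 kcal/mol, with the fluoro member the lower.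

Subtracting the tert-butyl member's reaction energy from the fluoro member's gives the energy of a formal exchange: the fluoro member's reaction forwards, the tert-butyl member's backwards.

On going from B3LYP/def2-SVP to B3LYP-D3(BJ)/def2-SVP the reaction energy of the tert-butyl member shifts by +0.5 kcal/mol, the one of the fluoro member by -0.3 kcal/mol; the difference reads -1.4 kcal/mol at B3LYP/def2-SVP and -2.2 kcal/mol at B3LYP-D3(BJ)/def2-SVP and so changes by 0.8 kcal/mol.

Within the class (368 counted pairs from 264 reactions), by size, reaction energies shift by 0.6 kcal/mol in the median and differences change by 0.3 kcal/mol; eight in ten differences change by no more than 0.6 kcal/mol; ranking is possible at B3LYP/def2-SVP for 310 pairs: at B3LYP-D3(BJ)/def2-SVP the ranking comes out the same in 297, opposite in none, too close to call in 13; that count includes this pair.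

Given a further pair from this class, the difference at B3LYP/def2-SVP serves as the estimate at B3LYP-D3(BJ)/def2-SVP, to within 0.6 kcal/mol eight times out of ten; in 297 of the 310 ranked pairs the lower member stays the same; one reaction energy alone shifts by 0.6 kcal/mol in the median, at least double the 0.3 kcal/mol of a difference; the accuracy of either level is not what these counts test.

Held against that rule, this pair's difference changes by 0.8 kcal/mol, outside the rule's 0.6 kcal/mol; at B3LYP/def2-SVP as at B3LYP-D3(BJ)/def2-SVP, the lower reaction energy belongs to the fluoro member.

How often such an estimate holds was counted on some computed cases of the class; for further cases it may hold less often.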